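Notes for later. The trifluoromethoxy member, then the isobutyl member: `FC(F)(F)OC[C@@:9]1([Cl:7])[N:8]=[N:1]1>>FC(F)(F)OC[C:9][Cl:7].[N:8]#[N:1]` and `CC(C)CC[C@:9]1([Cl:7])[N:8]=[N:1]1>>CC(C)CC[C:9][Cl:7].[N:8]#[N:1]`. Each of the two reactions drawn here, read from left to right, is a loss of dinitrogen from a diazirine to a carbene.

The single change between the two structures is the group at the end of the side chain. In the trifluoromethoxy member, a methylene carbon on the ring carries the trifluoromethoxy group through its oxygen. In the isobutyl member, the same methylene carries the isobutyl group, which is a second methylene joined to a carbon with two methyl groups. Each reactant is a diazirine: a three-membered ring of one carbon and two nitrogens, with a double bond between the nitrogens. The ring carbon is C9, the nitrogens are N8 and N1, and C9 also bears the chlorine Cl7 and the side chain. Two bonds break in each reaction, C9-N8 and C9-N1, and no bond forms. N8-N1, drawn double in the ring, is drawn triple in the product. The changed group sits on the methylene next to C9, one carbon away from C9, on no atom that gains or loses a bond. The products are dinitrogen and the carbene at C9, which keeps Cl7 and the side chain.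

Two barriers that lie 1.0 kcal/mol or less apart count as too close to call; both members' barriers are counted from the reactant at its lowest located minimum; one set of geometries, from B3LYP-D3(BJ)/def2-SVP, serves both levels; the kind of energy and the medium stay the same throughout: electronic energy, in the gas phase. At B3LYP/def2-SVP one finds a barrier of 32.3 kcal/mol for the trifluoromethoxy member and of 35.9 kcal/mol for the isobutyl member; the trifluoromethoxy member's is the lower by 3.6 kcal/mol. The barriers at B3LYP-D3(BJ)/def2-SVP are 31.8 kcal/mol for the trifluoromethoxy member and 35.8 kcal/mol for the isobutyl member; the gap is 4.0 kcal/mol, and the lower barrier is the trifluoromethoxy member's. Going from B3LYP/def2-SVP to B3LYP-D3(BJ)/def2-SVP, the barrier of the trifluoromethoxy member moves by -0.5 kcal/mol, that of the isobutyl member by -0.1 kcal/mol; the isobutyl member's barrier less the trifluoromethoxy member's makes a gap of +3.6 kcal/mol before the change and of +4.0 kcal/mol after, a move of 0.4 kcal/mol. Over 102 counted pairs, made of 78 reactions of this class, the same change of level moves a barrier by 0.5 kcal/mol in the median and a pair's gap by 0.4 kcal/mol, sizes without sign; eight of ten gaps move by 0.7 kcal/mol or less; 61 of the pairs have a gap that is called at B3LYP/def2-SVP: at B3LYP-D3(BJ)/def2-SVP the order is kept in 55 of these, turned round in none and too close to call in 6; this pair is among those counted. For a further pair of this class, take the gap at B3LYP/def2-SVP as the estimate of the gap at B3LYP-D3(BJ)/def2-SVP, usually to within 0.7 kcal/mol; against a gap's 0.4 kcal/mol, a barrier's own median move is 0.5 kcal/mol: more, but not twice as much; the 0.7 kcal/mol comes from the spread of the gaps' moves and says nothing of the error of either level. This pair's gap moves by 0.4 kcal/mol, within the allowance of 0.7 kcal/mol; the pair's order holds: the trifluoromethoxy member has the lower barrier at B3LYP/def2-SVP and at B3LYP-D3(BJ)/def2-SVP.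

How often such an estimate holds was counted on some computed cases of the class; for further cases it may hold less often.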